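`[CH2:4]=[N+:1]=[N-:9].Fc1c(F)c(F)c([C:6]#[CH:7])c(F)c1F>>Fc1c(F)c(F)c([C:6]2=[CH:7][CH2:4][N:1]=[N:9]2)c(F)c1F`

`[CH2:4]=[N+:1]=[N-:9].COC(=O)c1ccc([C:6]#[CH:7])cc1>>COC(=O)c1ccc([C:6]2=[CH:7][CH2:4][N:1]=[N:9]2)cc1`

The two reactions drawn here belong to one class: read from left to right, each is a 1,3-dipolar cycloaddition of a diazo compound to an alkyne.

In the pentafluorophenyl member and the 4-(methoxycarbonyl)phenyl member alike, the diazo compound is diazomethane, a chain of three atoms: the methylene carbon C4, the central nitrogen N1 with a formal positive charge, and the terminal nitrogen N9 with a formal negative charge. Each alkyne is a terminal one: C7 carries a hydrogen, and C6 carries an aryl ring. Two bonds form in both reactions, C4-C7 and N9-C6, and they join the ends of the diazo chain to the two alkyne carbons. No bond is lost outright. C4-N1 drops to a single bond, and C7-C6 goes from a triple to a double bond. The one group that differs stands directly on C6, an atom that gains a bond. In the pentafluorophenyl member it is a benzene ring with fluorine on all five remaining positions. In the 4-(methoxycarbonyl)phenyl member it is a benzene ring with a methyl ester group opposite C6. Each product is a ring of five atoms, closed through C6, C7, C4, N1 and N9, with no formal charges left and a nitrogen-nitrogen double bond. C4 is the methylene carbon of that ring.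

One set of geometries, from the gas phase, serves both media; the kind of energy and the level stay the same throughout: electronic energy, at B3LYP-D3(BJ)/def2-SVP; two barriers that lie 1.0 kcal/mol or less apart count as too close to call; for either member a barrier is the height above the separated molecules.

In the gas phase the calculation gives 10.2 kcal/mol for the pentafluorophenyl member and 11.7 kcal/mol for the 4-(methoxycarbonyl)phenyl member, a gap of 1.5 kcal/mol with the pentafluorophenyl member as the lower.

The pentafluorophenyl member comes to a barrier of 10.4 kcal/mol in a conductor-like polarizable continuum model of toluene, the 4-(methoxycarbonyl)phenyl member to one of 11.5 kcal/mol; between the two lies a gap of 1.1 kcal/mol, the pentafluorophenyl member being the lower.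

Between the gas phase and the conductor-like model of toluene the two barriers move by +0.2 kcal/mol (the pentafluorophenyl member) and -0.2 kcal/mol (the 4-(methoxycarbonyl)phenyl member); the gap, the 4-(methoxycarbonyl)phenyl member's barrier less the pentafluorophenyl member's, goes from +1.5 kcal/mol to +1.1 kcal/mol: a move of 0.4 kcal/mol.

Across 326 counted pairs of 312 reactions in this class, the sizes of the moves have these medians: 0.9 kcal/mol for a barrier, 0.3 kcal/mol for a gap; for eight of ten gaps the move is 0.7 kcal/mol or less; where the gap is called in the gas phase, in 225 pairs, the order holds in the conductor-like model of toluene in 211, turns in none and is too close to call in 14; this pair is one of those counted.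

Where a further pair of the class comes in, the gap in the gas phase stands for the gap in the conductor-like model of toluene, give or take 0.7 kcal/mol in eight cases of ten; a single barrier is another matter: its median move, 0.9 kcal/mol, is at least twice the gap's, 0.3 kcal/mol; these numbers leave aside how near the continuum model comes to the truth.

Here the gap moves by 0.4 kcal/mol, which is within the allowance of 0.7 kcal/mol; the pentafluorophenyl member has the lower barrier in the gas phase and in the conductor-like model of toluene alike: the order holds.

How often such an estimate holds was counted on some computed cases of the class; for further cases it may hold less often.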